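`C[CH3:2].C[C:9](C)(C)[N:5]=O`

Here is the step as drawn, and you are after the bonds to be made and broken among C2, H2, C9 and N5: `C[CH3:2].C[C:9](C)(C)[N:5]=O>>C[CH:9](C)C.C[CH2:2][N:5]=O`. Sorted by what happens to the bonds, this step stands with steps that start from two molecules, from a public data set, recomputed alike, in which likewise a carbon-hydrogen bond forms, a carbon-nitrogen bond forms, a carbon-hydrogen bond breaks and a carbon-nitrogen bond breaks. In the steps of one class the same bonds change and the same ones share an atom; the members have at most 9 non-hydrogen atoms.

Which bonds are they? C2-H2 breaks and C9-N5 breaks, while C9-H2 forms and N5-C2 forms. What are you looking at on the left? One molecule is ethane, two carbons joined by a single bond, with single bonds alone throughout. C2 is one of its two methyl carbons, and it carries H2, two further hydrogens and the other methyl carbon. The second molecule is a nitroso compound, with its nitroso group on a tert-butyl group. What sits at C9? Three methyl groups and N5, and no hydrogen at all. And at N5? It bears C9 by a single bond and oxygen by a double bond. Both molecules are neutral as drawn, with no formal charge on any atom. What stands at the saddle point? The reacting atoms C2, H2, C9 and N5 form a ring of four atoms there. What is new on the right? C9 now bears the former H2, giving isobutane, and N5 now bears C2, giving nitrosoethane.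

The geometries come from B3LYP-D3(BJ)/def2-SVP; the barriers, electronic energies in the gas phase, count from the separated molecules. The barrier of this step: 67.9 kcal/mol at B3LYP-D3(BJ)/def2-SVP; 81.3 kcal/mol at ωB97M-V/def2-TZVP; the move, +13.4 kcal/mol. That move has a median of +6.6 kcal/mol in its class (60 steps computed alike) and runs from +4.9 kcal/mol to +11.8 kcal/mol in eight of ten: this step lies over the upper end of that span. For a next step computed alike expect the barrier at ωB97M-V/def2-TZVP within 5.2 kcal/mol of its barrier at B3LYP-D3(BJ)/def2-SVP plus the class's median: eight of ten or more of the counted steps lay inside. Taken as it is, this step's barrier at B3LYP-D3(BJ)/def2-SVP misses the one at ωB97M-V/def2-TZVP by 13.4 kcal/mol; once the median is added the distance is 6.8 kcal/mol (the sum: 74.5 kcal/mol): outside the allowance. This step is itself among the 60 steps counted.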